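The two partners are `C[C:2](O)=[O:4]` and `O[C:9]1([OH:1])N[CH2:3]1`. In the acid, C2 carries a methyl group, a hydroxyl group and the doubly bonded O4. The other molecule is a ring of three atoms: C9, a nitrogen and the methylene C3. C9 bears two hydroxyl groups, and one of them is O1 with its hydrogen H1. The product is `C[C:2](O)([OH:4])[CH2:3]N[C:9](O)=[O:1]`, an open chain.

Reading from one side to the other, C2-C3 forms and O4-H1 forms, while C3-C9 breaks and O1-H1 breaks. C9-O1 rises to a double bond and C2-O4 drops to a single bond. The methylene carbon thus leaves C9 for the acid carbon, and H1 passes from O1 to O4. At the saddle point the reacting atoms C2, C3, C9, O1, H1 and O4 form a ring of six atoms.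

How high is the climb to that saddle point? A word on conventions comes ahead of any energy: barriers are counted from the separated molecules; unless something else is named they are given in electronic energy, in the gas phase, at B3LYP-D3(BJ)/def2-SVP. For this step the calculation finds a 23.0 kcal/mol barrier in electronic energy above the separated molecules at B3LYP-D3(BJ)/def2-SVP in the gas phase. The saddle point and the minima on both sides were optimised there, and the other levels are single points on those structures.

What does each of the other levels make of the same step? One of them yields a 32.1 kcal/mol barrier in electronic energy above the separated molecules at M06-2X/def2-TZVP//B3LYP-D3(BJ)/def2-SVP in the gas phase. Set against the starting value, going from B3LYP-D3(BJ)/def2-SVP to M06-2X/def2-TZVP//B3LYP-D3(BJ)/def2-SVP, in electronic energy in the gas phase, raises the barrier, counted from the separated molecules, by 9.1 kcal/mol. The remaining level returns a 32.9 kcal/mol barrier in electronic energy above the separated molecules at ωB97M-V/def2-TZVP//B3LYP-D3(BJ)/def2-SVP in the gas phase. Here, going from B3LYP-D3(BJ)/def2-SVP to ωB97M-V/def2-TZVP//B3LYP-D3(BJ)/def2-SVP, in electronic energy in the gas phase, raises the barrier, counted from the separated molecules, by 9.9 kcal/mol.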